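`C[C@H]1C[C@H:2]1[CH2:5][CH:7]=O`

Four atoms make up the ring in which the bonds change at the saddle point: C2, H2, C7 and C5. The reaction as drawn is `C[C@H]1C[C@H:2]1[CH2:5][CH:7]=O>>C[C@H]1C[C:2]1=[CH2:5].O=[CH2:7]`. What changes in this step is this: a carbon-hydrogen bond forms, a carbon-carbon bond breaks, a carbon-hydrogen bond breaks and a carbon-carbon single bond becomes a double bond; the class of this step holds steps that start from one molecule, taken from two public data sets and computed anew, that share one pattern of such changes with it. For the class it counts which bonds change and which of them share an atom, nothing else in the molecule; no member has more than 10 non-hydrogen atoms.

The starting molecule, `C[C@H]1C[C@H:2]1[CH2:5][CH:7]=O`, is an aldehyde built on a cyclopropane. Its three-membered ring holds C2, an unlabelled methylene carbon and an unlabelled carbon bearing a methyl group. C2 bears H2 and the side chain. In that chain C5 is a methylene carbon with two hydrogens of its own, bonded to C2 on one side and to C7 on the other. C7 is the aldehyde carbon: beside C5 it carries a double bond to oxygen and one hydrogen. The C2-H2 bond breaks and the C7-H2 bond forms, which places H2 on the aldehyde carbon. The C5-C7 bond breaks, which severs the side chain, and C2-C5 rises to a double bond. The hydrocarbon product, `[CH2:5]=[C:2]1C[C@@H]1C`, is a methylenecyclopropane: C2 now bears no hydrogen, and C5 is a methylene end outside the ring. The other product, `[CH2:7]=O`, is formaldehyde, with C7 bearing the former H2 next to its original hydrogen.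

The two barriers are taken from the minimum at the reactant end of the path; one level serves throughout, B3LYP-D3(BJ)/def2-SVP, for geometries and harmonic frequencies too; free energies are for an ideal gas at 1 atm, 298.15 K; in this class one molecule passes through the saddle point. Three terms lead from the electronic barrier to the free energy of activation: zero-point energy, thermal enthalpy, and minus the temperature times the entropy, each as a change. This step's barrier: 83.7 kcal/mol in electronic energy, 80.2 kcal/mol in free energy; the correction is -3.5 kcal/mol. Over 270 counted steps of the class: a median correction of -3.1 kcal/mol, -6.1 kcal/mol to -2.0 kcal/mol for four in five; this step's correction lies inside that range. With 3.1 kcal/mol taken off, the electronic barrier met the barrier in free energy within 3.0 kcal/mol in at least four of five counted steps; the same serves for a further step of the class. Applied here the rule yields 80.6 kcal/mol, the calculation 80.2 kcal/mol; that leaves 0.4 kcal/mol, which is inside the margin.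

How often such an estimate holds was counted on some computed cases of the class; for further cases it may hold less often.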